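The rings of case A, `Cc1[c:1]([c:8]([c:4]2c(n1)cc(c[cH:5]2)C)-[c:6]1[cH:7]ccc2cccn[c:2]12)[C@H](OC(C)(C)C)C(=O)O`, are two quinoline units, each a benzene ring fused to a pyridine ring, and the single bond C8-C6 joins them. C8 belongs to the pyridine ring of the first quinoline, and C6 belongs to the benzene ring of the second. The first quinoline carries one methyl group on its benzene ring and another on its pyridine ring, while the second has no further substituent. The side chain on C1 is a stereogenic carbon holding a hydrogen, a carboxylic acid and a tert-butyl ether oxygen.

Case B, `S(=O)(=O)(Nc1cscn1)c1ccc(c(C#N)c1)[O:14][c:17]1[c:12](-[c:16]2[cH:11]cn[n:10]2[CH:15](F)F)[cH:13]c(cc1)Cl`, has a central benzene ring joined through the single bond C12-C16 to a pyrazole ring. This central ring has a chlorine atom on the carbon next to C13. O14 leads to a further benzene ring with a cyano group and a sulfonamide, whose nitrogen holds a thiazole ring. The pyrazole carries a difluoromethyl group, whose carbon is C15.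

The two drawings are alike at the moving part: in each, a single bond links two aromatic carbons, and each of these carbons has two ring neighbours. They differ in the rings themselves. Case A pairs two fused systems, whereas case B pairs an unfused benzene ring with an unfused pyrazole that has nitrogen atoms in the ring.

The step, each time, is the passage of two linked aromatic rings through a common plane. Both molecules were treated by one method. The neural network potential OrbMol v2 gave geometries and energies.

An answer starts from the atoms that flank the axis, and case A comes first. Next to the axis of case A, C4 belongs to a fused ring, C1 bears a branched alkyl carbon, C2 belongs to a fused ring and C7 bears a hydrogen. At the transition state C4 of case A faces C7 and C1 faces C2. At the transition state the angle between the two ring planes of case A comes to 8°; it is about 75° before the turn and about 70° after the turn. Where C4 of case A passes C7, the nearest approach is H5···H7 at 1.83 Å. C2 is the fusion carbon that carries the ring nitrogen of the second quinoline.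

Gas-phase electronic energy is meant, counted from the starting form. The computation finds a 33.0 kcal/mol barrier for case A. Each barrier comes from one starting conformer only. The second minimum of case A sits 1.8 kcal/mol above the first.

Case B goes through the same steps. Of the four atoms beside the axis of case B, C17 bears an ether oxygen, C13 bears a hydrogen, N10 bears a difluoromethyl carbon and C11 bears a hydrogen. At the transition state C17 of case B faces C11 and C13 faces N10. At the transition state the twist of one ring against the other of case B comes to 6°; it is about 55° before the turn and about 60° after the turn. Where C17 of case B passes C11, the nearest approach is O14···H11 at 2.20 Å. A turn about N10-C15 of case B comes with the motion. C15 holds two fluorine atoms and one hydrogen. The path over this saddle point meets a barrier of 10.0 kcal/mol for case B. The end of case B lies at 0.2 kcal/mol against the start, which counts as level.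

From case B to case A the barrier goes up by 23.0 kcal/mol. The drawings set fused quinolines on one side and a benzene ring with a pyrazole on the other, and the side chains share no group other than an ether. These are different molecules, so a gap in barrier need not come from the axis alone. Both energies rest on one level of theory. The potential was built to copy ωB97M-V in def2-TZVPD. The search itself had a fixed extent. Each molecule has a single computed saddle point here, and others may exist.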